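On the board we have this: `c1ccc([C:1]#[N+:5][CH2-:3])cc1.[CH2:4]=[O:8]>>c1ccc([C:1]2=[N:5][CH2:3][O:8][CH2:4]2)cc1`. C1 carries a phenyl ring and is bonded to N5, which bears a formal positive charge. C3 is a methylene end with a formal negative charge, also bonded to N5. Across from them, C4 carries two hydrogens and a double bond to O8. The step drawn here, read from left to right, is a 1,3-dipolar cycloaddition of a nitrile ylide to a carbonyl group. Partner A is `[CH2-:3][N+:5]#[C:1]c1ccccc1`, which bears C1, C3 and N5, and partner B is `[CH2:4]=[O:8]`, which bears C4 and O8.

Reading the drawing, C1-C4 forms and C3-O8 forms. C4-O8 drops to a single bond, and C1-N5 drops from a triple to a double bond. The product is a five-membered ring. Now let us put the open questions on the board. How far apart are the reacting atoms at the saddle point? How far has each new bond come, and where does this point lie between the two ends of the path? Which partner gives electrons, and what does it cost to bend each one into shape?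

Start with the geometry. The saddle point shows lengths of 2.15 Å for C1-C4 and 2.53 Å for C3-O8 at the transition state. For comparison, we write beside them C1-C4 measuring 1.52 Å at the product end of the path and C3-O8 measuring 1.43 Å.

Distances alone leave the bonding open, so we turn to bond orders. The charges are IAO charges and the bond orders are of Wiberg's kind, in the IAO basis, at B3LYP-D3(BJ)/def2-SVP. How far has each new bond come? The bond order of C1-C4 at the transition state, 0.35, is larger than that of C3-O8, 0.14. On the scale of the whole path, C1-C4 has covered 28% of the way to its product bond order at the transition state, and C3-O8 has covered 12% of the way to its product bond order. Among the bonds present from the start, the saddle point has a bond order of 1.67 for C4-O8 and a bond order of 1.60 for C3-N5. This is an early transition state.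

Which partner gives electrons? Partner A has given up 0.26 e of charge at the transition state, and partner B has taken up 0.26 e of charge at the transition state. On the orbital side, the gap from the HOMO of partner B to the LUMO of partner A at B3LYP-D3(BJ)/def2-SVP, 5.8 eV, is larger than the gap from the HOMO of partner A to the LUMO of partner B at B3LYP-D3(BJ)/def2-SVP, 4.2 eV.

Now we turn to energies. The level is ωB97M-V/def2-TZVP//B3LYP-D3(BJ)/def2-SVP in the gas phase and the energies are given in free energy (harmonic, 1 M), unless something else is named; a barrier is counted from the separated molecules. What does it cost, in electronic energy, to bend each partner into shape? The electronic distortion energy of partner A at B3LYP-D3(BJ)/def2-SVP in the gas phase, 7.5 kcal/mol, is larger than that of partner B, 4.2 kcal/mol. Once bent, the two meet with an electronic interaction energy of -16.8 kcal/mol between the two distorted partners at the transition state at B3LYP-D3(BJ)/def2-SVP in the gas phase.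

How high is the barrier? The calculation gives a barrier of 8.0 kcal/mol in free energy (harmonic, 1 M) above the separated molecules at ωB97M-V/def2-TZVP//B3LYP-D3(BJ)/def2-SVP in the gas phase. And where does the step end? Here the path closes with a reaction energy in free energy (harmonic, 1 M) between the separate, relaxed molecules of the two sides at ωB97M-V/def2-TZVP//B3LYP-D3(BJ)/def2-SVP in the gas phase that comes to -50.8 kcal/mol.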